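`CC(C)/[CH:6]=[S+:1]/[O-:2].Brc1ccc([C:9]#[CH:5])cc1`

Two bonds have to be made, C6-C5 and O2-C9, and you can read both off the reaction as drawn: `CC(C)/[CH:6]=[S+:1]/[O-:2].Brc1ccc([C:9]#[CH:5])cc1>>CC(C)[C@H:6]1[S:1][O:2][C:9](c2ccc(Br)cc2)=[CH:5]1`. The step drawn here, read from left to right, is a 1,3-dipolar cycloaddition of a sulfine (a thiocarbonyl oxide) to an alkyne.

Now, what are you looking at on the left? One molecule, `CC(C)/[CH:6]=[S+:1]/[O-:2]`, is the sulfine. Its carbon, C6, bears one hydrogen and an isopropyl group and is joined by a double bond to S1. S1 carries a formal positive charge, and it is bonded to O2, which carries a formal negative charge. That gives you a chain of three atoms, C6, S1 and O2, with carbon at one end and oxygen at the other. The partner, `[CH:5]#[C:9]c1ccc(Br)cc1`, is a terminal alkyne. C5 is its end carbon and bears one hydrogen. C9 is its inner carbon and bears a benzene ring, with a bromine atom para to the triple bond.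

Which end of the chain meets which alkyne carbon? C6 meets C5, the carbon with the hydrogen, and O2 meets C9, the carbon with the aryl group. At the saddle point the reacting atoms form a ring of five atoms. What happens to the multiple bonds? C6-S1 drops to a single bond, and the triple bond C5-C9 becomes a double bond.

And the product? You get `CC(C)[C@@H:6]1[CH:5]=[C:9](c2ccc(Br)cc2)[O:2][S:1]1`, with a new five-membered ring and no formal charges. C6 is now a stereocentre, drawn with one configuration, and C9 bears O2 as well as the aryl group.

Electronic energies in the gas phase, barriers from the separated molecules; both levels on geometries from B3LYP-D3(BJ)/def2-SVP. At B3LYP-D3(BJ)/def2-SVP this step's barrier is 9.7 kcal/mol, at B3LYP-D3(BJ)/def2-TZVP 16.4 kcal/mol: a move by +6.7 kcal/mol. Its class, 511 steps computed alike, has a median of +8.2 kcal/mol for that change, with eight of ten from +6.9 kcal/mol to +9.8 kcal/mol: this step lies under the lower end of that span. What to allow for on a next step of this class computed alike: 1.6 kcal/mol around the barrier at B3LYP-D3(BJ)/def2-SVP with the class's median added, as in eight of ten or more of these steps. On this step itself 9.7 kcal/mol with the median added gives 17.9 kcal/mol, 1.5 kcal/mol from the 16.4 kcal/mol at B3LYP-D3(BJ)/def2-TZVP: within that allowance.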